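`C[C:7]1([O:2]N)[O:6][CH:4]1N`

Which bonds change in this rearrangement of a substituted oxirane, and how far does its barrier move between two kinds of calculation, for this step and for its class? In the drawn reactant, C7 carries a methyl group and an aminooxy group bound through O2, and its ring neighbour C4 carries an amino group and one hydrogen. The reaction as drawn is `C[C:7]1([O:2]N)[O:6][CH:4]1N>>C[C:7](=[O:6])[CH:4](N)[O:2]N`. A class means here the same pattern of bonds that form, break or change their order, between the same elements; its members are steps of two public data sets, computed anew.

The reactant is an oxirane: C7, C4 and O6 make up a three-membered ring, and O6 is the ring oxygen, bonded to both carbons. C7 has no hydrogen, and its four bonds go to the methyl carbon, O2, O6 and C4. C4 has bonds to O6, C7, the nitrogen of its amino group and its hydrogen. O2 stands between C7 and the nitrogen of the aminooxy group. Each of the two nitrogens carries two hydrogens as drawn, and no atom of either structure carries a formal charge.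

Four bonds change: two break, one forms and one changes its order. C7-O2 breaks and C4-O2 forms, so the aminooxy group passes from C7 to C4. C4-O6 breaks, which opens the three-membered ring. C7-O6 rises to a double bond. At the saddle point the reacting atoms C4, O2, C7 and O6 form a ring of four atoms. The product is an open-chain ketone, with O6 as the carbonyl oxygen on C7, and C4 now bears the amino group, the aminooxy group and its hydrogen.

Counted from the minimum at the reactant end of the path: electronic energies, gas phase, geometries from B3LYP-D3(BJ)/def2-SVP throughout. -3.5 kcal/mol: by so much this step's barrier moves from M06-2X/def2-TZVP, 29.5 kcal/mol, to ωB97M-V/def2-TZVP, 26.0 kcal/mol. That move has a median of -3.6 kcal/mol in its class (112 steps computed alike) and runs from -5.0 kcal/mol to -2.8 kcal/mol in eight of ten: this step lies inside that span. A next step of this class computed alike: its barrier at M06-2X/def2-TZVP plus the class's median, give or take 1.4 kcal/mol, is what to expect at ωB97M-V/def2-TZVP: it held in eight of ten or more of these steps. For this step the sum is 25.9 kcal/mol and the barrier at ωB97M-V/def2-TZVP 26.0 kcal/mol: 0.1 kcal/mol apart, within the allowance; with nothing added the two barriers lie 3.5 kcal/mol apart; this step is itself among the 112 steps counted.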